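The forecaster pictured two polarized partners the moment the structures appeared. I write them down before I think any further. Here is the step as drawn: `C[N-:6][N+:1]#[C:2]C(F)(F)F.O=[N+]([O-])[C:7]1=[CH:4]CCC1>>C[N:6]1[N:1]=[C:2](C(F)(F)F)[C@:7]2([N+](=O)[O-])CCC[C@H:4]12`. As drawn, from left to right, this step is a 1,3-dipolar cycloaddition of a nitrile imine to an alkene. Partner A is `C[N-:6][N+:1]#[C:2]C(F)(F)F`, which bears N1, C2 and N6, and partner B is `O=[N+]([O-])[C:7]1=[CH:4]CCC1`, which bears C4 and C7.

I read the drawing atom by atom. In partner A, N6 carries the methyl group and the formal negative charge. N1 carries the formal positive charge and is triply bonded to C2. C2 bears the trifluoromethyl group. In partner B, a five-membered ring holds the double bond between C7 and C4. The nitro group stands on C7, and C4 carries one hydrogen. Two bonds form: C2-C7 and N6-C4. C7-C4 drops to a single bond, and N1-C2 drops to a double bond. A new five-membered ring closes through N6, N1, C2, C7 and C4. That settles the atoms. Now I follow the forecaster's reasoning, one step at a time.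

The forecaster reasoned that the nitro group would make C4 the most electrophilic site. It reasoned that N6 would be the strongest nucleophilic end of partner A. It expected N6-C4 to lead for those reasons. It argued that C7 would become a quaternary centre and that C2-C7 would lag and stay long at the saddle point. So N6-C4 should be the tighter contact and C2-C7 should be the looser one. The forecaster guessed a length for each.

Then the energy. The forecaster thought that both partners would be reactive. It judged that their polarization should help and that the quaternary centre would add some cost. The forecaster guessed a barrier from that balance. It reasoned that two strong new sigma bonds would make the step strongly exothermic. It concluded that the transition state should be early, with both new bonds still loose.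

Now I turn to the calculation and take one question at a time. The setting, unless another is named: electronic energy, ωB97X-D/def2-TZVP//B3LYP-D3(BJ)/def2-SVP, the gas phase, with a barrier measured from the separated molecules. I start with the height of the pass. The climb comes out as a 4.8 kcal/mol barrier at ωB97X-D/def2-TZVP//B3LYP-D3(BJ)/def2-SVP in the gas phase, in electronic energy, above the separated molecules. The blind forecast of 13.0 kcal/mol for the barrier in electronic energy above the separated molecules at ωB97X-D/def2-TZVP//B3LYP-D3(BJ)/def2-SVP in the gas phase came out 8.2 kcal/mol too high. Next I look at the whole step. It carries a reaction energy of -70.2 kcal/mol at ωB97X-D/def2-TZVP//B3LYP-D3(BJ)/def2-SVP in the gas phase, in electronic energy, between the separate, relaxed molecules of the two sides.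

Which orbital pair faces the narrowest gap? I take each partner in turn. Partner A has the HOMO of partner A at -7.0 eV at B3LYP-D3(BJ)/def2-SVP and the LUMO of partner A at -1.4 eV at B3LYP-D3(BJ)/def2-SVP. Partner B has the HOMO of partner B at -7.7 eV at B3LYP-D3(BJ)/def2-SVP and the LUMO of partner B at -2.4 eV at B3LYP-D3(BJ)/def2-SVP. Across the pair, the gap from the HOMO of partner B to the LUMO of partner A at B3LYP-D3(BJ)/def2-SVP, 6.2 eV, is larger than the gap from the HOMO of partner A to the LUMO of partner B at B3LYP-D3(BJ)/def2-SVP, 4.6 eV. I check the charge next. The charges are IAO charges and the bond orders are of Wiberg's kind, in the IAO basis, at B3LYP-D3(BJ)/def2-SVP. Partner A has given up 0.06 e of charge at the transition state, and partner B has taken up 0.06 e of charge at the transition state.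

Now the geometry. I take the carbon-carbon contact. The optimised structure has C2-C7 at 2.38 Å at the transition state. The forecast of 2.45 Å for C2-C7 came out 0.07 Å too long, which counts as a hit. I move to the contact between nitrogen and carbon. Here the same structure has N6-C4 at 2.32 Å. The forecast of 2.15 Å for N6-C4 came out 0.17 Å too short. I want the end point for scale. The finished ring has C2-C7 at 1.51 Å at the product end of the path and N6-C4 at 1.47 Å.

Distances alone leave me short of the last question, so I go to the bonds themselves. Back at the transition state, the two new bonds show a bond order of 0.20 for C2-C7 at the transition state and a bond order of 0.23 for N6-C4. The three bonds that give up order show a bond order of 2.04 for C2-N1, a bond order of 1.56 for C7-C4 and a bond order of 1.52 for N6-N1. How far has each new bond come? C2-C7 has made 20% of its change in bond order, and N6-C4 has made 23% of its change in bond order. The two forming bonds have made 21% of their change in bond order on average. N6-C4 and C2-C7 are about equally far along at the transition state. Along the path N6-C4 and C2-C7 change together. The path has a single stage. The blind forecast that the transition state would be early holds: the saddle point is early.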